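One bond has to be made and two have to be broken in `C[CH:3]([CH:7]=O)[C:5](=O)[C:8](C)(C)C>>C[C:8](C)(C)[CH:7]=O.C[CH:3]=[C:5]=O`: C8-C7 forms, and C8-C5 and C3-C7 break. C3-C5 rises to a double bond. The drawn reactant holds two carbonyl carbons, both joined to C3: C7, the aldehyde carbon, and C5, the ketone carbon. C3 also carries a methyl group and a hydrogen, and that methyl group stays where it is. C5 is joined to C8, which carries three methyl groups, so C8 is the central carbon of a tert-butyl group. This group leaves C5 and ends on C7. C7 keeps its hydrogen and its oxygen and becomes the aldehyde carbon of `CC(C)(C)C=O`. C3 and C5 stay joined, C5 keeps its oxygen, and the pair forms the ketene `CC=C=O`. One molecule thus becomes two, and no bond to hydrogen changes.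

At the saddle point the reacting atoms C3, C5, C8 and C7 form a ring of four atoms. This saddle point and the minima on both sides were optimised at B3LYP-D3(BJ)/def2-SVP in the gas phase, and each further level here is a single point on those geometries. How high is the barrier of this step? What reaction energy separates the two ends of the path? And how far do these two quantities differ from level to level?

Energies are given in electronic energy at B3LYP-D3(BJ)/def2-SVP in the gas phase, unless something else is named, and a barrier is counted from the minimum at the reactant end of the path. For the step as drawn, the calculation gives a barrier of 84.7 kcal/mol in electronic energy above the minimum at the reactant end of the path at B3LYP-D3(BJ)/def2-SVP in the gas phase. The overall change from the reactant to the two products comes out as a 20.9 kcal/mol reaction energy in electronic energy between the minima at the two ends of the path at B3LYP-D3(BJ)/def2-SVP in the gas phase.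

The next level to take up is M06-2X/def2-TZVP. Its single point on the saddle point and the minima yields a barrier of 87.0 kcal/mol in electronic energy above the minimum at the reactant end of the path at M06-2X/def2-TZVP//B3LYP-D3(BJ)/def2-SVP in the gas phase. For the overall change it yields a 20.9 kcal/mol reaction energy in electronic energy between the minima at the two ends of the path at M06-2X/def2-TZVP//B3LYP-D3(BJ)/def2-SVP in the gas phase. Going from B3LYP-D3(BJ)/def2-SVP to M06-2X/def2-TZVP//B3LYP-D3(BJ)/def2-SVP, in electronic energy in the gas phase, raises the barrier, counted from the minimum at the reactant end of the path, by 2.3 kcal/mol.

The remaining level is ωB97M-V/def2-TZVP. Here the saddle point stands at a barrier of 88.2 kcal/mol in electronic energy above the minimum at the reactant end of the path at ωB97M-V/def2-TZVP//B3LYP-D3(BJ)/def2-SVP in the gas phase. The two ends of the step are separated by a 21.8 kcal/mol reaction energy in electronic energy between the minima at the two ends of the path at ωB97M-V/def2-TZVP//B3LYP-D3(BJ)/def2-SVP in the gas phase. Going from B3LYP-D3(BJ)/def2-SVP to ωB97M-V/def2-TZVP//B3LYP-D3(BJ)/def2-SVP, in electronic energy in the gas phase, raises the barrier, counted from the minimum at the reactant end of the path, by 3.5 kcal/mol.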